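`CO[C:4](CCC/[CH:9]=[CH:3]/[CH:1]=[CH2:7])=[CH2:2]`

C7-C2 forms and C9-C4 forms: those are the two new bonds. C2-C4 drops to a single bond. C7-C1 drops to a single bond, and so does C3-C9. C1-C3 rises to a double bond. That settles the bookkeeping, and I move on to the skeleton.

In `[CH2:7]=[CH:1]/[CH:3]=[CH:9]/CCC[C:4](=[CH2:2])OC`, three methylene carbons link C4 to C9, so the reaction stays inside one molecule. C4 also carries the methoxy group. The product `CO[C@]12CCC=C[C@H]1CCC2` is drawn with a six-membered ring fused to a five-membered ring. The transition state has the cis shape. I treat this as one step with one saddle point.

Now the height. What number do I call the barrier? Which kind of energy do I quote? How far does each kind move it? What do other levels give on the same geometries? What does a solvent model do?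

I fix my convention before anything else. Barriers are counted from the reactant at its lowest located minimum; unless something else is named they are given in electronic energy, in the gas phase, at ωB97M-V/def2-TZVP//B3LYP-D3(BJ)/def2-SVP.

On that footing the step has a barrier in electronic energy above the reactant at its lowest located minimum at ωB97M-V/def2-TZVP//B3LYP-D3(BJ)/def2-SVP in the gas phase that comes to 32.0 kcal/mol. That is my starting number, and I take the kinds of energy in turn.

Zero-point energy comes in here, and I write down a barrier in electronic energy with zero-point energy above the reactant at its lowest located minimum at ωB97M-V/def2-TZVP//B3LYP-D3(BJ)/def2-SVP in the gas phase that comes to 32.4 kcal/mol. Enthalpy is my next stop, where the calculation places a barrier in enthalpy above the reactant at its lowest located minimum at ωB97M-V/def2-TZVP//B3LYP-D3(BJ)/def2-SVP in the gas phase that comes to 31.1 kcal/mol. Free energy now, with harmonic modes: the step carries a barrier in free energy (harmonic, 1 atm) above the reactant at its lowest located minimum at ωB97M-V/def2-TZVP//B3LYP-D3(BJ)/def2-SVP in the gas phase that comes to 35.4 kcal/mol. I switch the treatment of the low modes and note a barrier in free energy (low modes after Grimme, 1 atm) above the reactant at its lowest located minimum at ωB97M-V/def2-TZVP//B3LYP-D3(BJ)/def2-SVP in the gas phase that comes to 34.3 kcal/mol.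

One choice remains. The standard state of a free energy for a dissolved species is a fixed concentration of every species, in place of a fixed gas pressure. With that choice I have a barrier in free energy (harmonic, 1 M) above the reactant at its lowest located minimum at ωB97M-V/def2-TZVP//B3LYP-D3(BJ)/def2-SVP in the gas phase that comes to 35.4 kcal/mol, and beside it a barrier in free energy (low modes after Grimme, 1 M) above the reactant at its lowest located minimum at ωB97M-V/def2-TZVP//B3LYP-D3(BJ)/def2-SVP in the gas phase that comes to 34.3 kcal/mol.

Next I hold the geometries still and swap the energy method. On the geometries optimised at B3LYP-D3(BJ)/def2-SVP, the saddle point's and those of the minima on both sides, the barrier in electronic energy above the reactant at its lowest located minimum in the gas phase comes to 26.8 kcal/mol at B3LYP-D3(BJ)/def2-SVP, 32.1 kcal/mol at B3LYP/6-31G(d), 33.0 kcal/mol at ωB97X-D/def2-TZVP and 32.0 kcal/mol at ωB97M-V/def2-TZVP.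

I want each shift against the geometry's own level, so I take them one at a time. In electronic energy in the gas phase, the change from B3LYP-D3(BJ)/def2-SVP to B3LYP/6-31G(d)//B3LYP-D3(BJ)/def2-SVP raises the barrier, counted from the reactant at its lowest located minimum, by 5.3 kcal/mol. I note the other one too. In electronic energy in the gas phase, the change from B3LYP-D3(BJ)/def2-SVP to ωB97X-D/def2-TZVP//B3LYP-D3(BJ)/def2-SVP raises the barrier, counted from the reactant at its lowest located minimum, by 6.2 kcal/mol.

Last comes the medium, with two continuum models for each of two solvents. I start with the polar pair of entries: going from the gas phase to a conductor-like polarizable continuum model of acetonitrile at B3LYP-D3(BJ)/def2-SVP, in electronic energy, moves the barrier, counted from the reactant at its lowest located minimum, by 0.2 kcal/mol, which counts as about the same, and going from the gas phase to the SMD (solvation model based on density) continuum model of acetonitrile at B3LYP-D3(BJ)/def2-SVP, in electronic energy, moves the barrier, counted from the reactant at its lowest located minimum, by 0.4 kcal/mol, which counts as about the same. I close with the remaining pair: going from the gas phase to a conductor-like polarizable continuum model of toluene at B3LYP-D3(BJ)/def2-SVP, in electronic energy, moves the barrier, counted from the reactant at its lowest located minimum, by 0.2 kcal/mol, which counts as about the same, and going from the gas phase to the SMD (solvation model based on density) continuum model of toluene at B3LYP-D3(BJ)/def2-SVP, in electronic energy, moves the barrier, counted from the reactant at its lowest located minimum, by 0.3 kcal/mol, which counts as about the same.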